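In the ring of `O=c1[cH:3][cH:1][cH:7][c:2](C(F)(F)F)o1`, C2 carries the trifluoromethyl group and is bonded to the ring oxygen, and C3 stands next to the carbonyl carbon. C7 and C1 lie between these two ring carbons, each with one hydrogen. In `[CH:9]#[C:5]C`, C5 bears the methyl group and C9 bears a hydrogen, with a triple bond between them. The step as drawn is `O=c1o[c:2](C(F)(F)F)[cH:7][cH:1][cH:3]1.C[C:5]#[CH:9]>>C[C:5]1=[CH:9][C@H:3]2C(=O)O[C@:2]1(C(F)(F)F)[CH:7]=[CH:1]2`. As drawn, from left to right, this step is a Diels-Alder reaction of a 2-pyrone with an alkyne. Two bonds form, C3-C9 and C2-C5, and no bond breaks. The ester group then bridges C2 and C3, and in the product C1-C7 and C9-C5 are drawn as double bonds.

From these structures alone, the forecaster reasoned that the trifluoromethyl group on C2 should make the ring a decent electron-poor partner. It judged the alkyne only weakly activated by the methyl group on C5, and it expected the electronic match to be modest. The forecaster thought alkynes sluggish partners in general. The forecaster expected a barrier typical of moderately activated partners. The forecaster reasoned that the methyl group would make C9 the more nucleophilic alkyne end, and it mistook C3 for the more electrophilic ring terminus, which in such a pyrone is the one bonded to the ring oxygen, C2. The forecaster concluded that C3-C9 should form ahead of C2-C5. It expected both bonds to be partly made at the transition state, and it pictured a path in one stage with no intermediate. The forecaster assumed an exothermic reaction, and it inferred a transition state before the midpoint with the forming bonds still long. It judged that transition state early.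

Unless something else is named, an energy here is an electronic energy at B3LYP-D3(BJ)/def2-SVP in the gas phase, and a barrier is counted from the complex of the two partners. Bond orders are Wiberg bond orders in the IAO basis. For the atom pairs of C3-C9 and C2-C5, 5% into the stretch of the path in which the bonds change, the electronic energy at B3LYP-D3(BJ)/def2-SVP in the gas phase stands at 14.4 kcal/mol above the complex of the two partners; C3-C9 is 2.54 Å long (bond order 0.07), C2-C5 is 2.69 Å long (0.06).

Where does the transition state lie? The transition state comes at 40% of the stretch of the path in which the bonds change. On its position as measured by bond order, the blind forecast that the transition state would be early holds: the two forming bonds have made 34% of their change in bond order at the transition state, on average: by that measure (under 40% early, over 60% late) it is early; where it lies on the way, in per cent of the stretch, is another measure. The climb to this saddle point comes out as a barrier in electronic energy above the complex of the two partners at ωB97M-V/def2-TZVP//B3LYP-D3(BJ)/def2-SVP in the gas phase that comes to 29.0 kcal/mol. The path itself has a barrier in electronic energy above the complex of the two partners at B3LYP-D3(BJ)/def2-SVP in the gas phase that comes to 25.5 kcal/mol. The blind forecast of 26.0 kcal/mol for the barrier in electronic energy above the complex of the two partners at B3LYP-D3(BJ)/def2-SVP in the gas phase lies 0.5 kcal/mol over the calculated value and counts as a hit.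

In what sequence do C3-C9 and C2-C5 change along the path? The blind forecast that C3-C9 would change before C2-C5 along the path has the numbers leaning in its favour: they put C3-C9 ahead, though not by enough on every measure for a firm call. The forecast that the path would run in one stage holds: along the path the bonds change in one stage.

Beyond the saddle point, C3-C9 and C2-C5 are again the bonds to read: 49% into the stretch of the path in which the bonds change, the electronic energy at B3LYP-D3(BJ)/def2-SVP in the gas phase stands at 23.9 kcal/mol above the complex of the two partners; C3-C9 is 2.05 Å long (bond order 0.51), C2-C5 is 2.25 Å long (0.42). At 49% of that stretch the path is not yet at its end: the energy there lies 55.6 kcal/mol above the minimum at the product end of the path. The calculation gives a -31.7 kcal/mol reaction energy in electronic energy between the minima at the two ends of the path at B3LYP-D3(BJ)/def2-SVP in the gas phase.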